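The ring in which the bonds change in `C/[CH:8]=[CH:9]\[CH2:2][O:1]/[CH:3]=[CH:5]/c1cc(F)cc(F)c1>>C[C@H:8]([CH:9]=[CH2:2])[C@@H:5](c1cc(F)cc(F)c1)[CH:3]=[O:1]` holds six atoms at the saddle point, O1, C2, C9, C8, C5 and C3, and they lie as a chair. In the reactant O1 carries C2 and C3, C8 bears the methyl group, and C5 bears the difluorophenyl group. Reading the two sides of the arrow, C5-C8 forms and O1-C2 breaks. C3-O1 rises to a double bond, which makes C3 an aldehyde carbon, and C2-C9 rises to a double bond. C5-C3 and C9-C8 each drop to a single bond. As drawn, from left to right, this step is a Claisen-type [3,3]-sigmatropic rearrangement of an allyl vinyl or allyl aryl ether, sulfide or amine.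

The saddle point and the minima on both sides were optimised at B3LYP-D3(BJ)/def2-SVP; every other level here is a single point on those structures. How high is the barrier at the level of the optimisation, and what reaction energy goes with it? How far do those two numbers differ at the other levels? What follows is electronic energy at B3LYP-D3(BJ)/def2-SVP in the gas phase, with each barrier counted from the reactant at its lowest located minimum, wherever nothing else is named. The step has a 25.1 kcal/mol barrier above the reactant at its lowest located minimum, in electronic energy at B3LYP-D3(BJ)/def2-SVP in the gas phase. For the whole step the calculation finds a reaction energy of -11.4 kcal/mol between the reactant and the product, each at its lowest located minimum, in electronic energy at B3LYP-D3(BJ)/def2-SVP in the gas phase.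

The dispersion term is the next thing to consider. With that term removed, the calculation arrives at a 31.2 kcal/mol barrier above the reactant at its lowest located minimum, in electronic energy at B3LYP/def2-SVP//B3LYP-D3(BJ)/def2-SVP in the gas phase. At B3LYP-D3(BJ)/def2-SVP, in electronic energy, the D3(BJ) dispersion term lowers the barrier, counted from the reactant at its lowest located minimum, by 6.1 kcal/mol. Beside that barrier stands a reaction energy of -5.8 kcal/mol between the reactant and the product, each at its lowest located minimum, in electronic energy at B3LYP/def2-SVP//B3LYP-D3(BJ)/def2-SVP in the gas phase.

A change of basis set comes next. This single point yields a 23.6 kcal/mol barrier above the reactant at its lowest located minimum, in electronic energy at B3LYP-D3(BJ)/def2-TZVP//B3LYP-D3(BJ)/def2-SVP in the gas phase. From B3LYP-D3(BJ)/def2-SVP to B3LYP-D3(BJ)/def2-TZVP//B3LYP-D3(BJ)/def2-SVP the barrier, counted from the reactant at its lowest located minimum, falls by 1.5 kcal/mol; both barriers are in electronic energy in the gas phase. The two ends of the step then give a reaction energy of -10.7 kcal/mol between the reactant and the product, each at its lowest located minimum, in electronic energy at B3LYP-D3(BJ)/def2-TZVP//B3LYP-D3(BJ)/def2-SVP in the gas phase.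

Three further levels remain, each with a functional of its own. The calculation now gives a 27.6 kcal/mol barrier above the reactant at its lowest located minimum, in electronic energy at PBE0-D3(BJ)/def2-TZVP//B3LYP-D3(BJ)/def2-SVP in the gas phase. From B3LYP-D3(BJ)/def2-SVP to PBE0-D3(BJ)/def2-TZVP//B3LYP-D3(BJ)/def2-SVP the barrier, counted from the reactant at its lowest located minimum, rises by 2.5 kcal/mol; both barriers are in electronic energy in the gas phase. The same pair of minima has a reaction energy of -11.2 kcal/mol between the reactant and the product, each at its lowest located minimum, in electronic energy at PBE0-D3(BJ)/def2-TZVP//B3LYP-D3(BJ)/def2-SVP in the gas phase. The next single point comes to a 32.4 kcal/mol barrier above the reactant at its lowest located minimum, in electronic energy at M06-2X/6-31G(d)//B3LYP-D3(BJ)/def2-SVP in the gas phase. From B3LYP-D3(BJ)/def2-SVP to M06-2X/6-31G(d)//B3LYP-D3(BJ)/def2-SVP the barrier, counted from the reactant at its lowest located minimum, rises by 7.3 kcal/mol; both barriers are in electronic energy in the gas phase. With it goes a reaction energy of -12.4 kcal/mol between the reactant and the product, each at its lowest located minimum, in electronic energy at M06-2X/6-31G(d)//B3LYP-D3(BJ)/def2-SVP in the gas phase. The remaining level has a 31.3 kcal/mol barrier above the reactant at its lowest located minimum, in electronic energy at ωB97X-D/def2-TZVP//B3LYP-D3(BJ)/def2-SVP in the gas phase. From B3LYP-D3(BJ)/def2-SVP to ωB97X-D/def2-TZVP//B3LYP-D3(BJ)/def2-SVP the barrier, counted from the reactant at its lowest located minimum, rises by 6.2 kcal/mol; both barriers are in electronic energy in the gas phase. The step ends there with a reaction energy of -13.5 kcal/mol between the reactant and the product, each at its lowest located minimum, in electronic energy at ωB97X-D/def2-TZVP//B3LYP-D3(BJ)/def2-SVP in the gas phase.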